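Start with the groups on the reacting atoms, as they stand in `CC(=O)[N-:3]/[N+:9](C)=[N:4]/C.CO[C:5](C)=[CH2:2]>>CO[C@:5]1(C)[N:3](C(C)=O)[N:9](C)[N:4](C)[CH2:2]1`. The step drawn here, read from left to right, is a 1,3-dipolar cycloaddition of an azimine to an alkene. The azimine `C/[N:4]=[N+:9](\C)[N-:3]C(C)=O` is a chain of three nitrogens: N3, N9 and N4. N3 is the end that carries the acetyl group, bonded through the carbonyl carbon, and as drawn it holds the formal negative charge. N9, the middle nitrogen, carries a methyl group and the formal positive charge. N4, the other end, carries a methyl group of its own and is joined to N9 by a double bond. The alkene `[CH2:2]=[C:5](C)OC` has two unlike carbons. C5 carries a methoxy group, bonded through its oxygen, and a methyl group, and it has no hydrogen. C2 is a methylene end, with two hydrogens and no other group.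

Each end of the nitrogen chain meets one end of the alkene. N4-C2 forms, joining the nitrogen with the methyl group to the methylene end. N3-C5 forms, joining the nitrogen with the acetyl group to the carbon with the methoxy and methyl groups. N4-N9 drops to a single bond, and C2-C5 drops to a single bond. The drawn product `CO[C@@:5]1(C)[CH2:2][N:4](C)[N:9](C)[N:3]1C(C)=O` carries no formal charges. It has a five-membered ring of three nitrogens and two carbons, running C5, N3, N9, N4, C2 and back to C5. Every atom of both partners stays in that product. Each ring nitrogen keeps the group it came with: acetyl on N3, methyl on N9, methyl on N4. C5 now has four different neighbours, namely the methoxy group, the methyl group, N3 and C2, and the product is drawn with one configuration at that carbon. C2 is a ring methylene between N4 and C5. Two bonds form in this step, and they join unlike ends: one nitrogen bears an acetyl group and the other a methyl group, while one alkene carbon bears two groups and the other none. The transition state of this step has the exo shape. Endo and exo go by the alkene's methyl group here, and not by its ether group.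

Counted from the complex of the two partners, the energies are electronic, at B3LYP-D3(BJ)/def2-SVP in the gas phase; how far a bond has come is measured by the share made of its change in Wiberg bond order from end to end of the path. This step's barrier is 20.2 kcal/mol and its reaction energy -23.7 kcal/mol. At the saddle point N4-C2 measures 2.00 Å (bond order 0.48) and N3-C5 measures 2.26 Å (bond order 0.28). At the saddle point the two forming bonds have come 39% of their way on the mean; its class, 45 steps computed alike, has a median of 39%, with eight of ten from 35% to 41%: this step lies inside that span. These steps split at their median reaction energy, -26.9 kcal/mol: the more downhill half has its saddle points at a median of 38%, the other half at 40%: in this class the bonds have come less far at the saddle points of the more downhill steps; this step is of the less downhill half. Its class beside two others computed alike, in the order of their median reaction energies; each gives that median and the median of how far the bonds have come at the saddle points: a 1,3-dipolar cycloaddition of an azomethine ylide to an alkyne, 123 steps: -67.2 kcal/mol, 21%; this step's class, 45 steps: -26.9 kcal/mol, 39%; a Cope rearrangement, 509 steps: -2.0 kcal/mol, 49%. Within 4 points of the median of this step's class: there lie eight of ten or more of its steps, and so much a next step of the class has to allow for; less far the more downhill that next step is.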